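Here is the drawing, partners on the left and product on the right: `Clc1ccc([C:6]([CH:4]=[C:7]=[O:9])=[O:10])cc1.C[C:2]#[C:5]C>>C[c:2]1[o:10][c:6](-c2ccc(Cl)cc2)[cH:4][c:7](=[O:9])[c:5]1C`. A synthetic chemist reading it looks at once at what sits on the reacting atoms. In the ketene partner, C6 is a carbonyl carbon: it holds O10 by a double bond and carries a phenyl ring with a chlorine para to that attachment. Next to it stands C4, which bears one hydrogen and no other group. C7 bears no hydrogen and no carbon substituent of its own: its two neighbours are C4 and O9, each held by a double bond, the ketene arrangement. In the alkyne, each of C2 and C5 carries one methyl group, so the two alkyne carbons are alike as drawn.

As drawn, from left to right, this step is a [4+2] cycloaddition of an alpha-oxoketene with an alkyne to a 4H-pyran-4-one.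

Two bonds form, O10-C2 and C7-C5, and they tie the ends of the four-atom chain O10, C6, C4, C7 to the two alkyne carbons. Nothing breaks outright, and the remaining changes are changes of bond order. O10-C6 drops to a single bond, so the carbonyl oxygen of the partner ends up as the ring oxygen. C6-C4 rises to a double bond. C4-C7 drops to a single bond. C2-C5 goes from a triple bond to a double bond. O9 stays on C7 as the oxygen of the ring ketone.

The product ring runs C2, O10, C6, C4, C7, C5 and back to C2, six atoms in all. Going round it, C2 keeps its methyl group and now stands next to the ring oxygen. C6 keeps the chlorophenyl group and stands next to that same oxygen on the other side. C4 keeps its hydrogen, between the aryl-bearing carbon and the ketone carbon. C5 keeps its methyl group and stands next to the ketone carbon C7. The chlorine stays where it was, on the aryl ring outside the new ring, and every atom of both partners is found in the product.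

At B3LYP-D3(BJ)/def2-SVP in the gas phase: electronic energies, counted from the complex of the two partners; a bond's progress is the share made of its change in Wiberg bond order between the path's two ends. 20.8 kcal/mol is the barrier, -53.5 kcal/mol the reaction energy. The saddle point has O10-C2 at 2.39 Å (bond order 0.10) and C7-C5 at 1.87 Å (bond order 0.48). There the two forming bonds have come 28% of their way on the mean; in its class, 102 steps computed alike, the median is 24% and eight of ten lie between 15% and 27%: this step lies at the upper edge of that span, within a point of its end. Halved at the median of their reaction energies, -58.8 kcal/mol, these steps show a median of 21% at the saddle points of the more downhill half and of 26% in the other half: in this class the bonds have come less far at the saddle points of the more downhill steps; this step is of the less downhill half. From class to class: of the 116 classes computed alike, the third whose median reaction energies are the most downhill (-107.7 kcal/mol to -31.9 kcal/mol) has its classes' saddle points at a median of 27%, the middle third 40%, the third at the uphill end (-6.0 kcal/mol to +37.8 kcal/mol) 51%; this step's class, at -58.8 kcal/mol, is of the first third; for related steps textbooks know this direction, the more downhill the earlier the saddle point, as the Hammond postulate. In 0 of every 100 steps of this step's class the bond that stands in O10-C2's place is further along at the saddle point than the one in C7-C5's, in 81 the other way round; in 19 the two are level or no call can be made; in this step C7-C5 is the further along. On a next step of this step's class allow for 9 points to either side of the class's median: eight of ten or more of its steps lie within that; less far the more downhill that next step is.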